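The bonds to be made in `C/[N:3]=[N+:8](\C)[N-:1]c1ccc(Br)cc1.C[C:5]#[CH:2]>>C[N:3]1[N:8](C)[N:1](c2ccc(Br)cc2)[C:5](C)=[CH:2]1` are two, N3-C2 and N1-C5, and none has to be broken outright. The step drawn here, read from left to right, is a 1,3-dipolar cycloaddition of an azimine to an alkyne. The azimine is a chain of three nitrogens, with N3 at one end, N8 in the middle and N1 at the other end. N3 is doubly bonded to N8 and carries a methyl group. N8 carries another methyl group and the formal positive charge. N1 carries the formal negative charge and a benzene ring with a bromine para to N1. The alkyne is propyne: C5 carries its methyl group, and C2 is the terminal carbon with its one hydrogen. The azimine has two different ends, and the alkyne has two different ends as well. The drawing pairs them in one way: N3, the methyl-bearing nitrogen, bonds to C2, the hydrogen-bearing carbon, and N1, the aryl-bearing nitrogen, bonds to C5, the methyl-bearing carbon. In the product the two new bonds close a five-membered ring of three nitrogens and two carbons. N3-N8 drops to a single bond. C2-C5, a triple bond in the alkyne, is a double bond in the product. The drawing of the product shows neither formal charge, and each of the three ring nitrogens has three single bonds. A solvent model enters by single points alone, on the geometries optimised in the gas phase; every barrier is taken from the separated molecules; one level serves throughout, B3LYP-D3(BJ)/def2-SVP, and the energies are electronic. From the gas phase to a conductor-like polarizable continuum model of toluene this step's barrier goes from 11.5 kcal/mol to 13.9 kcal/mol, and the shift is +2.4 kcal/mol. In the class as counted, 406 steps, the median of the shifts is +2.0 kcal/mol, and +0.8 kcal/mol to +3.3 kcal/mol is the span of eight in ten; this step, itself counted, lies within that span. Should a further step of the class come up, add 2.0 kcal/mol to its barrier in the gas phase to estimate the one in the conductor-like model of toluene, in most cases within 1.3 kcal/mol (so far does the span reach from its median); the margin takes up the spread of the shift: how near a continuum model comes to a real solvent is another matter; the margin of this class is larger than half of its median shift (1.3 kcal/mol against 2.0 kcal/mol): in eight of ten counted steps the barrier shifts the same way, by +0.8 kcal/mol at one end and +3.3 kcal/mol at the other. This step's barrier by the rule is 11.5 kcal/mol plus 2.0 kcal/mol, which is 13.5 kcal/mol; in the conductor-like model of toluene the calculation finds 13.9 kcal/mol, so that 0.4 kcal/mol lies between the two, inside the margin; without the 2.0 kcal/mol of the rule the gap is 2.4 kcal/mol.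

How often such an estimate holds was counted on some computed cases of the class; for further cases it may hold less often.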